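Start with the drawing of the (methoxycarbonyl)methyl member: `C[C:6]#[N+:4][CH2-:9].COC(=O)C[C:7](C)=[CH2:1]>>COC(=O)C[C@@:7]1(C)[C:6](C)=[N:4][CH2:9][CH2:1]1`. What sits on the reacting atoms? On one side you have `C[C:6]#[N+:4][CH2-:9]`, a chain of C6, N4 and C9, with a methyl group on C6 and a bare methylene end at C9. On the other side you have `COC(=O)C[C:7](C)=[CH2:1]`, with a double bond between C7 and C1. C1 is a bare methylene end as well, while C7 carries a methyl group and the (methoxycarbonyl)methyl group. Two bonds form, C6-C7 and C9-C1, while C7-C1 drops to a single bond and C6-N4 drops from a triple to a double bond. The product, `COC(=O)C[C@]1(C)CCN=C1C`, has a five-membered ring.

Now the one change. In the propyl member the alkene is `[CH2:1]=[C:7](C)CCC`, and the propyl group stands on C7 in place of the (methoxycarbonyl)methyl group. Where does that put the change? On an atom that gains a bond. Both groups reach C7 through a methylene, and they part one atom beyond it, where the ester group begins.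

What did a forecaster make of this from the structures alone? The forecaster reasoned that the propyl chain would act as a weak donor and make the alkene a less willing acceptor for the dipole's filled orbital. It reasoned that the ester would pull electron density through the methylene and lower the alkene's empty orbital. That should tighten the match with the dipole's filled orbital. The forecaster thought the carbonyl could also turn toward the charge at the dipole end. The forecaster judged that the intervening methylene would weaken these effects. It expected the (methoxycarbonyl)methyl member to have the lower barrier, by a gap that would count as a real preference and no tie.

For the energies, unless something else is named, an energy here is an electronic energy at ωB97M-V/def2-TZVP on geometries from B3LYP-D3(BJ)/def2-SVP in the gas phase and a barrier is counted from the separated molecules. On the order of the two members: the blind forecast that the (methoxycarbonyl)methyl member would have the lower barrier holds: the barrier in electronic energy above the separated molecules at ωB97M-V/def2-TZVP//B3LYP-D3(BJ)/def2-SVP in the gas phase for the propyl member, 8.8 kcal/mol, is higher than that for the (methoxycarbonyl)methyl member, 5.8 kcal/mol. For the size of the gap, the blind forecast of 1.2 kcal/mol for the gap by which the (methoxycarbonyl)methyl member would lie below the other, both barriers taken in electronic energy above the separated molecules at ωB97M-V/def2-TZVP//B3LYP-D3(BJ)/def2-SVP in the gas phase, came out 1.8 kcal/mol too small, which counts as a hit. What does the change do to the barrier? The barrier in electronic energy above the separated molecules at ωB97M-V/def2-TZVP//B3LYP-D3(BJ)/def2-SVP in the gas phase of the propyl member lies 3.0 kcal/mol above that of the (methoxycarbonyl)methyl member.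

Now take each member's transition state and read it for yourself. The bond orders are of Wiberg's kind, in the IAO basis, at B3LYP-D3(BJ)/def2-SVP. The change sits on C7, and the forming bond that ends there is C6-C7. Its companion is C9-C1. How do the two stand against each other? C9-C1 and C6-C7 are about equally far along at the transition state of the (methoxycarbonyl)methyl member, and at the transition state of the propyl member, C9-C1 and C6-C7 are about equally far along. Where on the path do these saddle points stand? The transition state is early in both members. Now lay the two members side by side: the two members are about the same in the mean share of their change in bond order that the two forming bonds have made, the share of its change in bond order that C6-C7 has made, the share of its change in bond order that C9-C1 has made and the synchronicity, all at the transition state.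

And where does the step end? The reaction energy in electronic energy between the separate, relaxed molecules of the two sides at ωB97M-V/def2-TZVP//B3LYP-D3(BJ)/def2-SVP in the gas phase for the (methoxycarbonyl)methyl member, -77.1 kcal/mol, and that for the propyl member, -76.8 kcal/mol, are about the same. Finally, back to the barriers: the barrier in electronic energy above the separated molecules at B3LYP-D3(BJ)/def2-SVP in the gas phase for the propyl member, 6.0 kcal/mol, is higher than that for the (methoxycarbonyl)methyl member, 2.0 kcal/mol.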